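`N#C[c:6]1cncn[c:1]1[NH:8][C:2]([CH2:4][O:3]c1ccc(/C=C/C(=O)c2c[nH]c3ccccc23)cc1)=[O:5]`

A: The part that moves is C2-N8, the bond joining the carbonyl carbon to the amide nitrogen in `N#C[c:6]1cncn[c:1]1[NH:8][C:2]([CH2:4][O:3]c1ccc(/C=C/C(=O)c2c[nH]c3ccccc23)cc1)=[O:5]`.

B: The motion is a turn about the carbon-nitrogen bond of an N-aryl amide.

A: No bond forms or breaks, and one drawing serves for both ends of the path. On N8 stand H8 and C1, a carbon of the pyrimidine ring, whose neighbour C6 carries the nitrile. On C2 stand O5 and C4, a methylene carbon. Its oxygen, O3, leads through a benzene ring and an enone to an indole at the far end of the chain.

B: The neural network potential OrbMol v2 supplied the energies and coordinates.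

A: The drawing leaves several questions open. Which atom faces O5 at each end of the path?

B: At the start H8 stands on the side of O5, and at the end C1 does. The dihedral angle O5-C2-N8-H8 is about 20° at the start, 117° in the transition structure and about 175° at the end. At the start the torsion angle O5-C2-N8-C1 is about -160°, at the transition state -89°, at the end about 5°.

A: What happens to the axis itself, and does N8 fold out of its plane on the way?

B: C2-N8 goes from 1.40 Å at the start to 1.45 Å in the transition state and to 1.39 Å at the end. The total of the bond angles around N8 goes from 360° at the start to about 355° in the transition state and to 359° at the end.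

A: Does the carbonyl side of the amide change along the path?

B: At the start C2-O5 is 1.20 Å, at the transition state 1.19 Å, at the end 1.20 Å. C2-C4 stays at 1.53 Å throughout.

A: Does H8 ever come within reach of O3, the ether oxygen on the chain?

B: The contact H8···O3 runs from 3.7 Å at the start to 2.8 Å in the transition state and to 2.1 Å at the end.

A: Does the pyrimidine ring hold still while all this happens?

B: The group joined through C1-N8 turns as well. The twist about C1-N8 (zero when flat) goes from about 25° at the start to about 10° in the transition state and to about 15° at the end.

A: OrbMol v2 mimics ωB97M-V in def2-TZVPD.

B: How tall is the climb, then, and how do the two ends compare?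

A: The scale is gas-phase electronic energy, from the starting form.

B: The path from the start meets a barrier of 8.1 kcal/mol.

A: The barrier is that of one initial conformer.

B: The end minus the start comes to 0.0 kcal/mol, and the two count as level.

A: And what about the other way over the top?

B: Only one of the two ways over the top was computed.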